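The reacting atoms of `O=[S:5]1(=O)[CH2:1][CH:6]=[CH:9][CH:7]=[C:4](c2ccco2)[CH2:2]1>>O=[S:5]=O.c1coc([C:4](/[CH:7]=[CH:9]\[CH:6]=[CH2:1])=[CH2:2])c1` are S5, a sulfur that carries two doubly bonded oxygens, and the two methylene carbons on either side of it, C1 and C2. Next to C1 stands C6, which bears one hydrogen and is doubly bonded to C9. Next to C2 stands C4, which bears a furan ring through the ring carbon beside the furan oxygen and is doubly bonded to C7.

The step drawn here, read from left to right, is a cheletropic loss of sulfur dioxide from a 2,7-dihydrothiepine 1,1-dioxide to a hexa-1,3,5-triene whose middle double bond is cis along the chain.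

Which bonds to sulfur change? Two bonds break, C1-S5 and C2-S5, and S5 departs with its two oxygens as `O=S=O`.

What becomes of the carbons between C1 and C2? C1-C6 rises to a double bond, and so does C4-C2. C6-C9 drops to a single bond, as does C7-C4, and C9-C7 rises to a double bond.

What is new in the organic product? The seven-membered ring of the reactant has become the open chain `[CH2:1]=[CH:6]/[CH:9]=[CH:7]\[C:4](=[CH2:2])c1ccco1`, with C1 and C2 as its two methylene ends.

The geometries come from B3LYP-D3(BJ)/def2-SVP; the barriers, electronic energies in the gas phase, count from the reactant at its lowest located minimum. From B3LYP/def2-SVP to B3LYP-D3(BJ)/def2-SVP this step's barrier goes from 18.4 kcal/mol to 19.6 kcal/mol: by +1.2 kcal/mol. Over 109 steps of the class, computed alike, that change has a median of +1.6 kcal/mol; its middle eight tenths run from +0.8 kcal/mol to +1.8 kcal/mol: this step lies inside that span. The barrier at B3LYP-D3(BJ)/def2-SVP of a next step computed alike is estimated by its barrier at B3LYP/def2-SVP with the class's median added, give or take 0.8 kcal/mol: it held in eight of ten or more of these steps. With nothing added this step's barrier at B3LYP/def2-SVP lies 1.2 kcal/mol from the one at B3LYP-D3(BJ)/def2-SVP; the class's median brings it to 20.0 kcal/mol, which is 0.4 kcal/mol off: within the allowance. This step is itself among the 109 steps counted. On the same geometries the more reliable ωB97M-V/def2-TZVP gives this step a barrier of 36.7 kcal/mol.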